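`C/[C:7](C1CC1)=[S+:3]\[O-:4].c1coc([C:9]#[CH:8])n1`

C7-C8 and O4-C9 are the bonds to be made in `C/[C:7](C1CC1)=[S+:3]\[O-:4].c1coc([C:9]#[CH:8])n1>>C[C@:7]1(C2CC2)[S:3][O:4][C:9](c2ncco2)=[CH:8]1`. C7-S3 drops to a single bond and C8-C9 drops to a double bond. No atom leaves: every atom of the two partners stands in the product.

What does each partner bring to these bonds? In `C/[C:7](=[S+:3]\[O-:4])C1CC1`, C7 carries a methyl group and a cyclopropyl group and is double-bonded to S3. S3 bears the formal positive charge, and O4, bonded to S3, bears the formal negative charge. The atoms C7, S3 and O4 make a chain of three, and its two ends, C7 and O4, are the atoms that take up new bonds. In `[CH:8]#[C:9]c1ncco1`, the triple bond C8-C9 supplies the other two atoms. C8 is the terminal carbon with its hydrogen, and C9 is joined to the oxazole ring at the carbon between the ring oxygen and the ring nitrogen.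

Which end of the alkyne goes to which end of the chain? The drawn product settles it: C7 binds the terminal carbon C8, and O4 binds C9, the carbon that holds the oxazole ring.

What does the product look like? In `C[C@@:7]1(C2CC2)[CH:8]=[C:9](c2ncco2)[O:4][S:3]1`, the ring runs from C7 to S3, O4, C9 and C8 and back to C7, a ring of five atoms with a double bond between C8 and C9. The formal charges on S3 and O4 are gone as drawn. C7 is now a stereocentre, with the methyl group, the cyclopropyl group, S3 and C8 around it. The oxazole ring and the cyclopropyl ring stand outside the new ring, untouched.

What lies between the two ends of the step? At the transition state, the reacting atoms C7, S3, O4, C9 and C8 form a ring of five atoms.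

No structure was relaxed in a solvent: each number there rests on single points at the gas-phase geometries and is set against the gas phase; energies are electronic, at B3LYP-D3(BJ)/def2-SVP, the barrier counted from the complex of the two partners; 0.5 kcal/mol or less counts as about the same. The calculation gives this step a barrier of 23.3 kcal/mol in the gas phase.

With the conductor-like model, acetonitrile lowers the barrier by 1.0 kcal/mol; toluene lowers it by 0.4 kcal/mol: the second counts as about the same as in the gas phase. With SMD, acetonitrile lowers the barrier by 1.6 kcal/mol; toluene lowers it by 0.7 kcal/mol. For acetonitrile SMD leaves the barrier 0.6 kcal/mol below the conductor-like model's, the larger of the two gaps between the models.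

The charges are IAO charges. The labelled atoms are C7, S3 and O4 of the sulfur-bearing partner and C8 and C9 of the alkyne: at them C7-C8 and O4-C9 form, C7-S3 drops to a single bond and C8-C9 drops to a double bond. Signs aside, the labelled atoms bear 0.35 e less charge at the transition state than at the reactant end of the path. Take 100 steps computed alike whose labelled atoms bear over 0.10 e less charge, signs aside, at the transition state: acetonitrile in the conductor-like model lowers the barrier in 31 of them, leaves it about the same in 36 and raises it in 33; this step is among the 31 with the lower barrier; in SMD acetonitrile lowers this step's barrier.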